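The question is what the step `CC(=O)O[C:7]1=[CH:2][C:8](=O)[C@H:4]1C#N>>CC(=O)O/[C:7]([CH:2]=[C:8]=O)=[CH:4]/C#N` does to its labelled atoms and how high its barrier is in two kinds of calculation. The acetoxy group sits on C7, joined through its ester oxygen, and C7 carries no hydrogen. The cyano group sits on C4, the neighbour of C7, and C4 also bears one hydrogen and is a stereocentre as drawn. C2 bears one hydrogen and lies between C7 and C8. C8 is the carbonyl carbon of the ketone, with a doubly bonded oxygen and no other substituent. The reactant `CC(=O)O[C:7]1=[CH:2][C:8](=O)[C@H:4]1C#N` is a ring of four carbons, C7, C2, C8 and C4 in that order, closed by the bond from C4 to C7. Its one ring double bond is C2-C7, and C8-C4 and C7-C4 are single bonds as drawn. The step drawn here, read from left to right, is an electrocyclic ring opening of a cyclobutenone to a vinylketene. C8-C4, the single bond between the carbonyl carbon and the carbon with the cyano group, breaks. Between atoms that start unbonded, no bond forms in this step. The other three changes are changes of order on bonds already present: C2-C7 drops to a single bond, C7-C4 rises to a double bond, and C8-C2 rises to a double bond. In the product `CC(=O)O/[C:7]([CH:2]=[C:8]=O)=[CH:4]/C#N` the ring is gone, C8 is doubly bonded to both its oxygen and C2, and C4, no longer a stereocentre, bears its hydrogen and cyano group on a double bond to C7, which keeps the acetoxy group. Geometries from B3LYP-D3(BJ)/def2-SVP; on them electronic energies in the gas phase, barriers from the minimum at the reactant end of the path. This step's barrier is 21.5 kcal/mol at M06-2X/def2-TZVP and 22.1 kcal/mol at ωB97M-V/def2-TZVP: it moves by +0.6 kcal/mol. Among the 91 steps of its class computed alike the median move is +0.9 kcal/mol; between +0.6 kcal/mol and +1.5 kcal/mol lie eight of ten: this step lies at the lower edge of that span. The barrier at M06-2X/def2-TZVP with the class's median added came within 0.6 kcal/mol of the barrier at ωB97M-V/def2-TZVP in eight of ten or more of these steps: allow for as much on a next step of the class. Tried on this step: 22.4 kcal/mol expected, 22.1 kcal/mol found at ωB97M-V/def2-TZVP: off by 0.3 kcal/mol, inside the allowance.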